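How high is the barrier of the step below, and how far does that number differ from level to level on one set of structures? The reaction as drawn is `O=[N+]([O-])c1cccc([N:6]=[N+:8]=[N-:7])c1.C[C:9]#[C:4]C(F)F>>C[c:9]1[n:6](-c2cccc([N+](=O)[O-])c2)[n:8][n:7][c:4]1C(F)F`. N6 carries the benzene ring with its nitro group, N8 is the middle nitrogen of the azide chain, and N7 is its terminal nitrogen. On the alkyne, C9 carries a methyl group and C4 carries a difluoromethyl group. Two new bonds must form: N6-C9 and N7-C4. As drawn, from left to right, this step is a 1,3-dipolar cycloaddition of an azide to an alkyne. At the transition state the reacting atoms form a ring of five atoms.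

The saddle point and the minima on both sides were optimised at B3LYP-D3(BJ)/def2-SVP in gas phase, and every other level here is a single point on those geometries. How high is the barrier at the geometry's own level? Unless something else is named, barriers are counted from the complex of the two partners and given in electronic energy, in the gas phase, at B3LYP-D3(BJ)/def2-SVP. The calculation finds a 21.9 kcal/mol barrier at B3LYP-D3(BJ)/def2-SVP in the gas phase, in electronic energy, above the complex of the two partners. For the step as a whole there is a reaction energy of -63.8 kcal/mol at B3LYP-D3(BJ)/def2-SVP in the gas phase, in electronic energy, between the minima at the two ends of the path.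

What comes out when the basis set stays and the level carries a plain name of its functional? On those geometries the step has a 21.6 kcal/mol barrier at B3LYP/def2-SVP//B3LYP-D3(BJ)/def2-SVP in the gas phase, in electronic energy, above the complex of the two partners. Its counterpart for the whole step is a reaction energy of -63.0 kcal/mol at B3LYP/def2-SVP//B3LYP-D3(BJ)/def2-SVP in the gas phase, in electronic energy, between the minima at the two ends of the path. Set against B3LYP-D3(BJ)/def2-SVP, B3LYP/def2-SVP//B3LYP-D3(BJ)/def2-SVP moves the barrier, counted from the complex of the two partners, by 0.3 kcal/mol: the two values count as about the same; both barriers are in electronic energy in the gas phase.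

What happens when only the basis set changes? On the same geometries the step has a 20.7 kcal/mol barrier at B3LYP-D3(BJ)/6-31G(d)//B3LYP-D3(BJ)/def2-SVP in the gas phase, in electronic energy, above the complex of the two partners. The whole step comes to a reaction energy of -65.1 kcal/mol at B3LYP-D3(BJ)/6-31G(d)//B3LYP-D3(BJ)/def2-SVP in the gas phase, in electronic energy, between the minima at the two ends of the path. Set against B3LYP-D3(BJ)/def2-SVP, B3LYP-D3(BJ)/6-31G(d)//B3LYP-D3(BJ)/def2-SVP lowers the barrier, counted from the complex of the two partners, by 1.2 kcal/mol; both barriers are in electronic energy in the gas phase.

Now another functional on that same basis set. Here the answer is a 25.5 kcal/mol barrier at M06-2X/6-31G(d)//B3LYP-D3(BJ)/def2-SVP in the gas phase, in electronic energy, above the complex of the two partners. The whole step stands at a reaction energy of -69.6 kcal/mol at M06-2X/6-31G(d)//B3LYP-D3(BJ)/def2-SVP in the gas phase, in electronic energy, between the minima at the two ends of the path. Set against B3LYP-D3(BJ)/def2-SVP, M06-2X/6-31G(d)//B3LYP-D3(BJ)/def2-SVP raises the barrier, counted from the complex of the two partners, by 3.6 kcal/mol; both barriers are in electronic energy in the gas phase.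

And with that functional on another basis set? On those geometries the calculation yields a 27.7 kcal/mol barrier at M06-2X/def2-TZVP//B3LYP-D3(BJ)/def2-SVP in the gas phase, in electronic energy, above the complex of the two partners. Across the whole step there is a reaction energy of -63.4 kcal/mol at M06-2X/def2-TZVP//B3LYP-D3(BJ)/def2-SVP in the gas phase, in electronic energy, between the minima at the two ends of the path. Set against B3LYP-D3(BJ)/def2-SVP, M06-2X/def2-TZVP//B3LYP-D3(BJ)/def2-SVP raises the barrier, counted from the complex of the two partners, by 5.8 kcal/mol; both barriers are in electronic energy in the gas phase.

One level remains, with a third functional and a fourth basis set. On the same geometries the step comes with a 25.5 kcal/mol barrier at ωB97X-D/6-311+G(d,p)//B3LYP-D3(BJ)/def2-SVP in the gas phase, in electronic energy, above the complex of the two partners. The whole step comes out at a reaction energy of -67.7 kcal/mol at ωB97X-D/6-311+G(d,p)//B3LYP-D3(BJ)/def2-SVP in the gas phase, in electronic energy, between the minima at the two ends of the path. Set against B3LYP-D3(BJ)/def2-SVP, ωB97X-D/6-311+G(d,p)//B3LYP-D3(BJ)/def2-SVP raises the barrier, counted from the complex of the two partners, by 3.6 kcal/mol; both barriers are in electronic energy in the gas phase.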